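`C[C:2](C)=[CH:3][CH2:7][O:1][S@:4](=O)c1ccccc1`

C2-S4 has to form and C7-O1 has to break in `C[C:2](C)=[CH:3][CH2:7][O:1][S@:4](=O)c1ccccc1>>C[C:2](C)([CH:3]=[CH2:7])[S:4](=O)(c1ccccc1)=[O:1]`. As drawn, from left to right, this step is a [2,3] rearrangement of an allyl sulfinate to an allyl sulfone. In the allyl sulfinate, S4 is a stereocentre as drawn: it bears a phenyl ring, a doubly bonded oxygen, a lone pair and the singly bonded O1. O1 links S4 to C7, a methylene carbon at one end of the allyl unit. C7 is attached to C3, which carries one hydrogen, and C3 is double-bonded to C2, the other end of the allyl unit, which carries two methyl groups. At the saddle point the reacting atoms form a ring of five atoms. In the allyl sulfone, C2-S4 is the new bond, and C2 is a quaternary carbon bearing S4, C3 and the two methyl groups. C2-C3 drops to a single bond. C3-C7 rises to a double bond, and C7 is now a terminal methylene. O1-S4 rises to a double bond, and S4 now bears two doubly bonded oxygens, the phenyl ring and C2. Electronic energies in the gas phase, barriers from the reactant at its lowest located minimum; both levels on geometries from B3LYP-D3(BJ)/def2-SVP. Between B3LYP/def2-SVP and B3LYP-D3(BJ)/def2-SVP this step's barrier moves by -4.3 kcal/mol: from 34.9 kcal/mol to 30.6 kcal/mol. In its class 98 steps are computed alike, median move -1.2 kcal/mol; the middle eight tenths reach from -2.2 kcal/mol to +0.3 kcal/mol: this step lies under the lower end of that span. Here the allowance outweighs the class's median move, -1.2 kcal/mol; for a next step of this class computed alike, add the class's median to its barrier at B3LYP/def2-SVP and allow 1.5 kcal/mol either way for the barrier at B3LYP-D3(BJ)/def2-SVP: eight of ten or more of the steps counted came within the allowance. Taken as it is, this step's barrier at B3LYP/def2-SVP misses the one at B3LYP-D3(BJ)/def2-SVP by 4.3 kcal/mol; the sum with the median is 33.7 kcal/mol, 3.1 kcal/mol the distance left: outside the allowance. The 98 steps counted include this step.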